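`N#CC[C:7]#[N+:6][S-:5].CO/[CH:8]=[CH:4]/C=O`

Two bonds have to be made, C7-C8 and S5-C4, in this reaction: `N#CC[C:7]#[N+:6][S-:5].CO/[CH:8]=[CH:4]/C=O>>CO[C@@H:8]1[C:7](CC#N)=[N:6][S:5][C@H:4]1C=O`. The step drawn here, read from left to right, is a 1,3-dipolar cycloaddition of a nitrile sulfide to an alkene.

On the left stand two molecules. The first, `N#CC[C:7]#[N+:6][S-:5]`, is the nitrile sulfide: C7 is triple-bonded to N6, N6 carries a formal plus charge, and S5 at the end of the chain carries a formal minus charge. C7 also bears a cyanomethyl group, a methylene carbon with a cyano group on it. The second, `CO/[CH:8]=[CH:4]/C=O`, is the alkene, an unsaturated aldehyde: C8 bears a methoxy group, C4 bears the aldehyde group, each of the two carbons has one hydrogen, and the two groups are drawn trans across the double bond.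

On the right stands one molecule, `CO[C@@H:8]1[C:7](CC#N)=[N:6][S:5][C@H:4]1C=O`, with a five-membered ring of three carbons, a nitrogen and a sulfur. In this product C7 is bonded to C8 and S5 is bonded to C4. C7-N6 is a double bond here, and C8-C4 drops to a single bond. Neither N6 nor S5 has a formal charge on this side. C8 and C4 are both drawn as stereocentres.

A reaction energy is the difference between the separate, relaxed molecules of the two sides; both levels are run on one set of geometries, from B3LYP-D3(BJ)/def2-SVP; electronic energies in the gas phase are used throughout. For this step the calculation gives a reaction energy of -38.6 kcal/mol at B3LYP-D3(BJ)/def2-SVP and of -35.4 kcal/mol at B3LYP-D3(BJ)/def2-TZVP; the shift is +3.2 kcal/mol. Among the 792 steps counted for this class, the median shift is +3.6 kcal/mol, with eight of ten between +2.7 kcal/mol and +4.7 kcal/mol; this step, one of those counted, lies inside that span. For a further step of this class, the class's rule gives that step's reaction energy at B3LYP-D3(BJ)/def2-TZVP as the one at B3LYP-D3(BJ)/def2-SVP plus 3.6 kcal/mol, with a margin of 1.1 kcal/mol, as far as that span reaches from the median; the margin tells how well the one level can stand in for the other in this class, not how accurate either is. On this step: -38.6 kcal/mol plus 3.6 kcal/mol gives -35.0 kcal/mol, against -35.4 kcal/mol at B3LYP-D3(BJ)/def2-TZVP, a gap of 0.4 kcal/mol, inside the margin. On the same geometries the more reliable ωB97M-V/def2-TZVP gives this step a reaction energy of -47.4 kcal/mol.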